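`CCC(=O)[C:6]1=[CH:4][O:7][C:9]1(C)C`

What does one group on C6 do to the barrier of this ring opening? I start with the drawings. The propanoyl member reacts as `CCC(=O)[C:6]1=[CH:4][O:7][C:9]1(C)C>>CCC(=O)[C:6]([CH:4]=[O:7])=[C:9](C)C`. The 2-methoxyphenyl member reacts as `COc1ccccc1[C:6]1=[CH:4][O:7][C:9]1(C)C>>COc1ccccc1[C:6]([CH:4]=[O:7])=[C:9](C)C`.

Both reactants hold a four-membered ring with one oxygen in it. I walk around that ring atom by atom. C4 carries a hydrogen, O7 links C4 to C9, and C9 carries two methyl groups. The bond drawn to break is O7-C9. C4-C6 drops to a single bond. C6-C9 rises to a double bond. O7-C4 rises to a double bond. The ring is gone, and C4 ends up as the carbon of an aldehyde.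

Now the change itself. In one member, C6 carries a carbonyl carbon with an ethyl chain on it. In the other, C6 carries a benzene ring with a methoxy group on the neighbouring ring position. Everything else in the two molecules is identical. C6 itself neither gains nor loses a neighbour. It is bonded to C9, the carbon that loses O7. The varied group therefore stands next to the breaking bond, one atom away from it.

I have three questions, and I take them in turn. How high is each barrier? What does the breaking bond look like at each transition state? Where does each step end?

The energies need a common footing. Energies are given in electronic energy at ωB97M-V/def2-TZVP//B3LYP-D3(BJ)/def2-SVP in the gas phase, unless something else is named, and a barrier is counted from the reactant at its lowest located minimum. Now the barrier. From the propanoyl member to the 2-methoxyphenyl member the barrier in electronic energy above the reactant at its lowest located minimum at ωB97M-V/def2-TZVP//B3LYP-D3(BJ)/def2-SVP in the gas phase goes up by 4.9 kcal/mol, from 23.5 kcal/mol to 28.4 kcal/mol.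

Next I look at the two transition states. The group's neighbour C9 holds one end of the breaking bond, and I ask about O7-C9 now. The bond orders are of Wiberg's kind, in the IAO basis, at B3LYP-D3(BJ)/def2-SVP. How far has this bond come in each member? The share of its change in bond order that O7-C9 has made at the transition state of the propanoyl member, 63%, and that at the transition state of the 2-methoxyphenyl member, 61%, are about the same.

And how long is it? The optimised structures have an O7-C9 distance of 2.13 Å at the transition state of the propanoyl member, and an O7-C9 distance of 2.10 Å at the transition state of the 2-methoxyphenyl member.

Where do these saddle points lie along the path? The transition state is late in both members.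

That leaves the end of the step, with the ring open and the aldehyde in place. The reaction energy in electronic energy between the reactant and the product, each at its lowest located minimum at ωB97M-V/def2-TZVP//B3LYP-D3(BJ)/def2-SVP in the gas phase for the propanoyl member, -12.9 kcal/mol, is higher than that for the 2-methoxyphenyl member, -15.8 kcal/mol.

One pair of numbers remains. The method that made the geometries has barriers of its own. The barrier in electronic energy above the reactant at its lowest located minimum at B3LYP-D3(BJ)/def2-SVP in the gas phase for the propanoyl member, 19.7 kcal/mol, is lower than that for the 2-methoxyphenyl member, 24.1 kcal/mol.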